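Which bonds have to be made and broken in `Clc1ccc[n:2]c1.CC(C)[C:7](=[O:3])[O:5][OH:1]>>Clc1ccc[n+:2]([O-:1])c1.CC(C)[C:7]([OH:3])=[O:5]`? N2-O1 and H1-O3 form, and O1-H1 and O1-O5 break. As drawn, from left to right, this step is an oxidation of a pyridine at nitrogen to its N-oxide by a peracid. What does each molecule bring to those bonds? The ring partner is a six-membered ring with N2 as its one nitrogen, bonded to two ring carbons, and you find a chlorine on a ring carbon with one carbon between it and N2. The peracid carries an isopropyl group on C7 and a double bond from C7 to O3, and you can follow single bonds from C7 to O5, from O5 to O1 and from O1 to H1. Where does O1 end up? It stands on N2 as a new substituent, with a formal minus charge on O1 and a formal plus charge on N2. And H1? It now stands on O3. C7-O3 drops to a single bond and O5-C7 rises to a double bond, and that leaves a carboxylic acid at C7. On geometries from B3LYP-D3(BJ)/def2-SVP throughout: electronic energies in the gas phase, with barriers from the separated molecules. This step's barrier is 16.9 kcal/mol at B3LYP/def2-SVP and 14.1 kcal/mol at B3LYP-D3(BJ)/def2-SVP: it moves by -2.8 kcal/mol. The median move among 58 steps of its class computed alike is -2.9 kcal/mol; the middle eight tenths reach from -5.2 kcal/mol to -2.7 kcal/mol: this step lies inside that span. For a next step computed alike, put the B3LYP-D3(BJ)/def2-SVP barrier at the B3LYP/def2-SVP barrier plus the class's median, allowance 2.3 kcal/mol: eight of ten or more of the steps counted came within the allowance. On this step itself the barrier at B3LYP/def2-SVP lies 2.8 kcal/mol from the one at B3LYP-D3(BJ)/def2-SVP; the median added brings it to 14.0 kcal/mol, 0.1 kcal/mol away: within the allowance. None of the 58 steps counted is this step.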